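`C[SiH:1](C)[CH2:5]/[CH:3]=[CH:9]/c1ccc([N+](=O)[O-])cc1>>C[SiH:1](C)[C@@H:9](c1ccc([N+](=O)[O-])cc1)[CH:3]=[CH2:5]`

`CC(C)C/[CH:9]=[CH:3]/[CH2:5][SiH:1](C)C>>CC(C)C[C@H:9]([CH:3]=[CH2:5])[SiH:1](C)C`

Each of the two reactions drawn here, read from left to right, is a 1,3-silyl shift of an allylsilane.

The single change between the two structures is the group on C9: a 4-nitrophenyl group in the 4-nitrophenyl member, an isobutyl group in the isobutyl member. Everything else in the two reactants is drawn alike. Each is an allylsilane whose silicon, Si1, carries two methyl groups and one hydrogen and is bonded to the methylene carbon C5. C5 is bonded to C3, and C3 is joined by a double bond to C9, which bears one hydrogen and the varied group. In both reactions Si1-C9 forms and Si1-C5 breaks. C3-C9 drops to a single bond, and C5-C3 rises to a double bond. The varied group sits directly on C9, an atom that gains a bond to silicon. In the 4-nitrophenyl member, C9 is bonded to a carbon of a benzene ring, and the nitro group stands para to that carbon. In the isobutyl member, C9 is bonded to a methylene carbon, which in turn is bonded to a carbon bearing two methyl groups. Each product carries a terminal vinyl unit made up of C3 and C5, with C5 as its methylene end. C9 is now a saturated carbon bonded to Si1, C3, its hydrogen and the varied group. It is a stereocentre, drawn as one enantiomer in each product.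

For either member a barrier is the height above the reactant at its lowest located minimum; the level B3LYP-D3(BJ)/def2-SVP and the gas phase apply to every barrier here; gaps of 1.0 kcal/mol or less are left uncalled; the geometries come from B3LYP-D3(BJ)/def2-SVP for both kinds of energy, the harmonic frequencies from the same level; 298.15 K and 1 atm, ideal gas, are the conditions of the free energies.

The barriers in electronic energy are 45.6 kcal/mol for the 4-nitrophenyl member and 51.3 kcal/mol for the isobutyl member; the 4-nitrophenyl member's is the lower by 5.7 kcal/mol.

In free energy, the 4-nitrophenyl member has a barrier of 46.6 kcal/mol and the isobutyl member one of 51.3 kcal/mol; the 4-nitrophenyl member's is the lower by 4.7 kcal/mol.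

From electronic energy to free energy the 4-nitrophenyl member's barrier moves by +1.0 kcal/mol and the isobutyl member's by 0.0 kcal/mol; the gap between the two, counted as the isobutyl member's barrier less the 4-nitrophenyl member's, changes from +5.7 kcal/mol to +4.7 kcal/mol, by 1.0 kcal/mol.

Across 257 counted pairs of 198 reactions in this class, a barrier's move has a median size of 0.4 kcal/mol, a gap's move one of 0.3 kcal/mol, and eight of ten gaps move by no more than 0.6 kcal/mol; among the 166 pairs with a called gap in electronic energy the order is the same in free energy for 153, the other way round for none and too close to call for 13; this pair is among those counted.

If a further pair of this class is in question, what the gap is in electronic energy serves as the estimate in free energy, and eight of ten stay within 0.6 kcal/mol of that; the barriers themselves move somewhat further: 0.4 kcal/mol in the median against 0.3 kcal/mol, less than twice as far; what is counted is what the change of the kind of energy does to a pair's gap, not the error of the harmonic treatment.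

Here the gap moves by 1.0 kcal/mol, which is beyond the allowance of 0.6 kcal/mol; the order of the two holds, with the 4-nitrophenyl member the lower in electronic energy as in free energy.

How often such an estimate holds was counted on some computed cases of the class; for further cases it may hold less often.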